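The forecaster thought first of the drawing itself. I look at it too: `CS(=O)(=O)[N:3]=[N+:9]=[N-:8].CC(=O)[C:7](C)=[CH2:5]>>CC(=O)[C@:7]1(C)[N:3](S(C)(=O)=O)[N:9]=[N:8][CH2:5]1`. The step drawn here, read from left to right, is a 1,3-dipolar cycloaddition of an azide to an alkene. Partner A is `CS(=O)(=O)[N:3]=[N+:9]=[N-:8]`, which bears N3, N8 and N9, and partner B is `[CH2:5]=[C:7](C)C(C)=O`, which bears C5 and C7.

I read the atoms one at a time. N3 carries the sulfonyl group. N9 is the middle nitrogen and N8 is the terminal one. C7 carries a methyl group and an acetyl group. C5 is the methylene end of the double bond. Two bonds must form: N3-C7 and N8-C5. C7-C5 drops to a single bond, and N3-N9 drops to a single bond as well. The product is a five-membered ring.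

Now the forecast, told before any number. The forecaster reasoned that the sulfonyl group would pull electrons out of the azide. It reasoned that the acetyl group would do the same to the alkene. Two such partners should give a weak frontier interaction in both directions. The forecaster expected a further cost at C7, which would end up fully substituted. The forecaster judged the barrier from these two thoughts.

The lengths came next. The forecaster mistook N8 for the more nucleophilic end of the dipole, which in an azide is the substituted nitrogen, here N3. On that premise it expected N8 to attack the open methylene carbon C5. That bond should be the shorter one at the saddle point. The forecaster expected N3-C7 to stay the longer bond, because it would join the sulfonyl-bearing nitrogen to the substituted carbon. The forecaster concluded that both distances would be far from final bond lengths. It pictured a ring only partly formed. It expected a central transition state from that picture.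

I set those thoughts aside and turn to the calculation. I take one question at a time.

Does the path stop anywhere on the way? The path runs in one stage, and the saddle point has a single imaginary frequency of 352i cm-1.

Distances now, each bond alone. I take N3-C7. The finished ring has an N3-C7 distance of 1.48 Å at the product end of the path. In the calculation, the saddle point has an N3-C7 distance of 2.22 Å at the transition state. The forecast of 2.32 Å for N3-C7 was 0.10 Å too long, which counts as a hit.

Now N8-C5. In the finished ring I find an N8-C5 distance of 1.48 Å at the product end of the path. The optimised saddle point has an N8-C5 distance of 2.03 Å at the transition state. The forecast of 2.12 Å for N8-C5 was 0.09 Å too long, which counts as a hit.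

How high is the saddle point above the two molecules? I fix the convention for that question. The setting, unless another is named: electronic energy, ωB97M-V/def2-TZVP//B3LYP-D3(BJ)/def2-SVP, the gas phase, with a barrier measured from the separated molecules. The barrier in electronic energy above the separated molecules in the gas phase, always with the saddle point and the minima on both sides as optimised at B3LYP-D3(BJ)/def2-SVP, comes to 8.1 kcal/mol at B3LYP-D3(BJ)/def2-SVP, 13.9 kcal/mol at B3LYP-D3(BJ)/def2-TZVP, 14.3 kcal/mol at ωB97X-D/6-311+G(d,p), 18.8 kcal/mol at ωB97X-D/def2-TZVP and 16.7 kcal/mol at ωB97M-V/def2-TZVP. The blind forecast of 23.0 kcal/mol for the barrier in electronic energy above the separated molecules at ωB97M-V/def2-TZVP//B3LYP-D3(BJ)/def2-SVP in the gas phase was 6.3 kcal/mol too high.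

And the whole step, from one side of the arrow to the other? For that I write down a -28.6 kcal/mol reaction energy between the separate, relaxed molecules of the two sides, in electronic energy at ωB97M-V/def2-TZVP//B3LYP-D3(BJ)/def2-SVP in the gas phase.

What about the orbital energies of the two molecules? Partner A has the HOMO of partner A at -8.3 eV at B3LYP-D3(BJ)/def2-SVP and the LUMO of partner A at -2.1 eV at B3LYP-D3(BJ)/def2-SVP. Partner B has the HOMO of partner B at -6.8 eV at B3LYP-D3(BJ)/def2-SVP and the LUMO of partner B at -1.5 eV at B3LYP-D3(BJ)/def2-SVP. The gap from the HOMO of partner B to the LUMO of partner A at B3LYP-D3(BJ)/def2-SVP, 4.7 eV, is smaller than the gap from the HOMO of partner A to the LUMO of partner B at B3LYP-D3(BJ)/def2-SVP, 6.7 eV.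

Does any charge move between the molecules at the saddle point? I need the definitions for that. Bond orders are Wiberg bond orders in the IAO basis and charges are IAO charges, at B3LYP-D3(BJ)/def2-SVP. Partner A has taken up 0.11 e of charge at the transition state, and partner B has given up 0.11 e of charge at the transition state.

Last question: what does the saddle point look like, taken as a whole? I begin with the two new bonds, which show N3-C7 with a bond order of 0.26 at the transition state and N8-C5 with a bond order of 0.43. Among the bonds already present I find N3-N9 with a bond order of 1.38, C7-C5 with a bond order of 1.46 and N9-N8 with a bond order of 2.08. In the motion across the saddle point, of the stretching of the two forming bonds in the imaginary mode, N3-C7 makes up 29%, and of the stretching of the two forming bonds in the imaginary mode, N8-C5 makes up 71%. I then put each new bond on its own scale. N3-C7 has covered 28% of the way to its product bond order at the transition state, and N8-C5 has covered 43% of the way to its product bond order. The pair has a synchronicity of 0.78 at the transition state. On average the two forming bonds stand at 35% of their change in bond order at the transition state. The blind forecast that the transition state would be central does not hold: the transition state is early.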